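What do the drawn structures show before any energy is known? In `C[N:1]([CH2:6][CH:4]=[CH2:9])[C:2](C(F)(F)C(F)(F)F)=[CH2:7]`, N1 bears a methyl group, the allyl chain that starts at C6, and C2. C2 carries the pentafluoroethyl group and the methylene end C7. In `C/[N:1]=[C:2](/C(F)(F)C(F)(F)F)[CH2:7][CH2:9][CH:4]=[CH2:6]` the allyl chain hangs on C7 through C9. N1-C6 breaks and C7-C9 forms. C2-N1 rises to a double bond and C7-C2 drops to a single bond. C6-C4 rises to a double bond and C4-C9 drops to a single bond. The reacting atoms form a ring of six atoms at the transition state, in the chair shape.

What would one say from the structures alone? The forecaster reasoned that the fluorinated group draws the nitrogen lone pair toward the methylene end, and it reasoned that this steadies the reactant somewhat and trims the driving force. It expected charge to separate between the two fragments at the saddle point, and it thought that the fluorinated group would steady this separation. The climb should therefore be easier than for an enamine without such a group. The forecaster judged the imine to be the stronger double bond, so the step should release energy clearly.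

A barrier means nothing until its terms are fixed: energies are given in electronic energy at ωB97M-V/def2-TZVP//B3LYP-D3(BJ)/def2-SVP in the gas phase, unless something else is named, and a barrier is counted from the reactant at its lowest located minimum. How high is the climb on these terms? The calculation finds a barrier in electronic energy above the reactant at its lowest located minimum at ωB97M-V/def2-TZVP//B3LYP-D3(BJ)/def2-SVP in the gas phase that comes to 36.5 kcal/mol. On the height, the blind forecast of 27.0 kcal/mol for the barrier in electronic energy above the reactant at its lowest located minimum at ωB97M-V/def2-TZVP//B3LYP-D3(BJ)/def2-SVP in the gas phase was 9.5 kcal/mol too low. And the balance of the two sides? The computed result is a -8.2 kcal/mol reaction energy in electronic energy between the separate, relaxed molecules of the two sides at ωB97M-V/def2-TZVP//B3LYP-D3(BJ)/def2-SVP in the gas phase. The blind forecast of -14.0 kcal/mol for the reaction energy in electronic energy between the separate, relaxed molecules of the two sides at ωB97M-V/def2-TZVP//B3LYP-D3(BJ)/def2-SVP in the gas phase was 5.8 kcal/mol too low.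

From which point is the count taken? Another starting point yields a barrier in electronic energy above the minimum at the reactant end of the path at ωB97M-V/def2-TZVP//B3LYP-D3(BJ)/def2-SVP in the gas phase that comes to 35.7 kcal/mol. What do other levels say of the same geometries? Here keeping the structures of the saddle point and of the minima on both sides as B3LYP-D3(BJ)/def2-SVP gave them, the barrier in electronic energy above the reactant at its lowest located minimum in the gas phase is 32.6 kcal/mol at B3LYP-D3(BJ)/def2-SVP, 30.1 kcal/mol at B3LYP-D3(BJ)/6-31G(d), 34.9 kcal/mol at PBE0-D3(BJ)/def2-SVP, 37.7 kcal/mol at ωB97X-D/def2-TZVP and 36.5 kcal/mol at ωB97M-V/def2-TZVP. Against the geometry's own level, going from B3LYP-D3(BJ)/def2-SVP to B3LYP-D3(BJ)/6-31G(d)//B3LYP-D3(BJ)/def2-SVP, in electronic energy in the gas phase, lowers the barrier, counted from the reactant at its lowest located minimum, by 2.5 kcal/mol. Next, going from B3LYP-D3(BJ)/def2-SVP to PBE0-D3(BJ)/def2-SVP//B3LYP-D3(BJ)/def2-SVP, in electronic energy in the gas phase, raises the barrier, counted from the reactant at its lowest located minimum, by 2.2 kcal/mol. Finally, going from B3LYP-D3(BJ)/def2-SVP to ωB97X-D/def2-TZVP//B3LYP-D3(BJ)/def2-SVP, in electronic energy in the gas phase, raises the barrier, counted from the reactant at its lowest located minimum, by 5.1 kcal/mol.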